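`[H]/[N:2]=[CH:3]/[C:1](C)=[CH:9]/N.[CH4:7]`

Six atoms make up the ring at the saddle point of this step: C7, H7, N2, C3, C1 and C9. What has to be known before any energy is worth reading? First, what changes. The drawn structures are `[H]/[N:2]=[CH:3]/[C:1](C)=[CH:9]/N` and methane, `[CH4:7]`, and they give `C/[C:1](=[CH:3]/[NH2:2])[CH:9]([CH3:7])N`. Two bonds form and one breaks: C7-C9 forms, N2-H7 forms and C7-H7 breaks. Along the chain between the two ends, C3-N2 drops to a single bond, C3-C1 rises to a double bond and C1-C9 drops to a single bond. C9, the carbon bearing the amino group, ends up carrying a methyl group as well.

Second, where do the structures come from? The saddle point and the minima on both sides were optimised at B3LYP-D3(BJ)/def2-SVP in the gas phase. M06-2X/def2-TZVP and ωB97M-V/def2-TZVP are single points on those structures. A careful reader now has three questions. How much does the barrier of this step depend on the level that evaluates it? In which direction does each shift go? And how high is the barrier at each level?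

For all the energies ahead, barriers are counted from the separated molecules; unless something else is named they are given in electronic energy, in the gas phase, at B3LYP-D3(BJ)/def2-SVP.

Taking the two single-point levels in turn, going from B3LYP-D3(BJ)/def2-SVP to M06-2X/def2-TZVP//B3LYP-D3(BJ)/def2-SVP, in electronic energy in the gas phase, raises the barrier, counted from the separated molecules, by 5.8 kcal/mol. The next check is the other single-point level: going from B3LYP-D3(BJ)/def2-SVP to ωB97M-V/def2-TZVP//B3LYP-D3(BJ)/def2-SVP, in electronic energy in the gas phase, raises the barrier, counted from the separated molecules, by 6.3 kcal/mol.

A shift is a difference, and a sceptic also wants the heights themselves, level by level. Keeping the structures of the saddle point and of the minima on both sides as B3LYP-D3(BJ)/def2-SVP gave them, the barrier in electronic energy above the separated molecules in the gas phase is 42.4 kcal/mol at B3LYP-D3(BJ)/def2-SVP, 48.2 kcal/mol at M06-2X/def2-TZVP and 48.6 kcal/mol at ωB97M-V/def2-TZVP.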